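Start with the groups you can read off this reaction as drawn: `O=[C:4]([N:1]=[N+:2]=[N-:8])[c:5]1cccc(C2CCCC2)c1>>[N:8]#[N:2].O=[C:4]=[N:1][c:5]1cccc(C2CCCC2)c1`. The step drawn here, read from left to right, is a Curtius rearrangement. What sits at the reacting atoms? C4 is a carbonyl carbon, and it carries three things: its oxygen, the ring carbon C5 and the azide nitrogen N1. The azide is a chain of three nitrogens, N1, N2 and N8, with a formal plus charge on N2 and a formal minus charge on N8. N1 is the inner end of that chain, bonded to C4 and to N2. So the reactant is an acyl azide. And what stands next to C5? C5 belongs to a six-membered benzene ring. Its two ring neighbours each carry a hydrogen, and a cyclopentyl group sits on a ring carbon meta to C5. That group is a ring of five carbons, and none of them is a reacting atom.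

Which bonds change? Two bonds break: C5-C4, which ties the benzene ring to the carbonyl carbon, and N1-N2, which ties the inner nitrogen to the rest of its chain. One new bond forms, C5-N1, between the ring carbon and the azide nitrogen. C4-N1 rises to a double bond. N2-N8 is drawn double on the left and triple on the right.

How many molecules come out? Two. N2 and N8 leave as dinitrogen, which carries no formal charges. The other product is an isocyanate: C5 now bears N1, and C4 bears a double bond to N1 and a double bond to its oxygen.

Electronic energies in the gas phase, barriers from the reactant at its lowest located minimum; both levels on geometries from B3LYP-D3(BJ)/def2-SVP. At B3LYP/def2-SVP this step's barrier is 40.4 kcal/mol, at B3LYP-D3(BJ)/def2-SVP 41.0 kcal/mol: a move by +0.6 kcal/mol. That move has a median of +0.3 kcal/mol in its class (203 steps computed alike) and runs from -0.2 kcal/mol to +0.6 kcal/mol in eight of ten: this step lies at the upper edge of that span. A small median move, +0.3 kcal/mol: on a next step of this class computed alike allow for 0.5 kcal/mol around the barrier at B3LYP/def2-SVP with the median added: so near the sum came to the barrier at B3LYP-D3(BJ)/def2-SVP in eight of ten or more of these steps. On this step itself 40.4 kcal/mol with the median added gives 40.7 kcal/mol, 0.3 kcal/mol from the 41.0 kcal/mol at B3LYP-D3(BJ)/def2-SVP: within that allowance. This step's barrier is better taken from ωB97M-V/def2-TZVP, which on the same geometries gives 31.7 kcal/mol.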